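In the reaction `COc1ccccc1[C:9]#[N+:8][CH-:2][C:7](C#N)=[CH2:1]>>COc1ccccc1[C:9]1=[N:8][CH:2]=[C:7](C#N)[CH2:1]1`, a phenyl ring sits directly on C9 and carries a methoxy group on the ring carbon ortho to C9, while a cyano group sits on C7. As drawn, from left to right, this step is a 1,5-electrocyclisation of a C-vinyl nitrile ylide. The reactant is an open chain: C9 is triple-bonded to N8, N8 is singly bonded to C2, C2 is singly bonded to C7, and C7 is double-bonded to the methylene end C1. Formal charges stand on two neighbouring atoms of this chain, a positive one on N8 and a negative one on C2, which bears one hydrogen. C9 and C7 bear no hydrogen; the bonded partners of C7 are C2, C1 and the carbon of the cyano group. The product is a neutral molecule with a five-membered ring that holds one nitrogen and four carbons. Its one new bond is C9-C1, which joins the two ends of the chain and closes the ring. The drawing shows no bond that is lost outright; elsewhere the change is one of bond multiplicity. C2-C7 rises to a double bond, and C7-C1 drops to a single bond. C9-N8 is drawn as a triple bond on the reactant side and as a double bond on the product side. In the product, the three bonded partners of C9 are the phenyl ring, N8 and C1. Reaction energies are differences between the reactant and the product, each at its lowest located minimum; both levels are run on one set of geometries, from B3LYP-D3(BJ)/def2-SVP; electronic energies in the gas phase are used throughout. For this step the calculation gives a reaction energy of -45.0 kcal/mol at B3LYP-D3(BJ)/def2-SVP and of -52.7 kcal/mol at ωB97M-V/def2-TZVP; the shift is -7.7 kcal/mol. Among the 145 steps counted for this class, the median shift is -8.9 kcal/mol, with eight of ten between -9.8 kcal/mol and -7.4 kcal/mol; this step, one of those counted, lies inside that span. For a further step of this class, the estimate of the reaction energy at ωB97M-V/def2-TZVP is the value at B3LYP-D3(BJ)/def2-SVP less 8.9 kcal/mol, usually to within 1.5 kcal/mol, as far as that span reaches from the median; the margin is on the shift between the two levels alone, not on how accurate either level is. Applied to this step, the rule turns -45.0 kcal/mol into -53.9 kcal/mol (less 8.9 kcal/mol), against -52.7 kcal/mol at ωB97M-V/def2-TZVP, a gap of 1.2 kcal/mol, inside the margin; the rule aside, 7.7 kcal/mol separates the value at B3LYP-D3(BJ)/def2-SVP from the value at ωB97M-V/def2-TZVP.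

How often such an estimate holds was counted on some computed cases of the class; for further cases it may hold less often.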